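`c1[cH:5][c:6]([c:8]([Cl:9])cc1Cl)-[c:7]1[n:3](-[c:4]2ccc(Cl)cc2)c2ncnc(c2[n:1]1)NN1CCCCC1`
`[cH:12]1ccc[c:18]([c:11]1-[c:13]1[n:17]c(N(CC(=O)O)C)nc[c:14]1-[c:16]1nnnn1-c1ccccc1)[Cl:15]`

An imidazole ring fused to a pyrimidine ring, joined through the single bond C7-C6 to a benzene ring: that is compound P, `c1[cH:5][c:6]([c:8]([Cl:9])cc1Cl)-[c:7]1[n:3](-[c:4]2ccc(Cl)cc2)c2ncnc(c2[n:1]1)NN1CCCCC1`. N3 of the imidazole part carries a chlorophenyl ring through C4, the pyrimidine part carries an amino nitrogen bonded to a piperidine ring, and the benzene ring carries chlorine at C8 and again opposite C6.

A lone pyrimidine ring, joined through the single bond C13-C11 to a benzene ring: that is compound Q, `[cH:12]1ccc[c:18]([c:11]1-[c:13]1[n:17]c(N(CC(=O)O)C)nc[c:14]1-[c:16]1nnnn1-c1ccccc1)[Cl:15]`. C14 of the pyrimidine carries a tetrazole ring through C16, that tetrazole carries a phenyl ring on a nitrogen, and the pyrimidine carbon between the ring nitrogens carries an amino acid chain.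

What is alike at the moving part: each axis joins a carbon of a nitrogen ring to a benzene carbon, each benzene ring has a hydrogen on one flank and a chlorine on the other, and each nitrogen ring has a bare nitrogen on one flank and an aryl-bearing atom on the other. What differs: the axis of P leaves an imidazole ring and that of Q leaves a pyrimidine ring, and the aryl group sits on nitrogen in P but on carbon in Q.

The step, each time, is the passage of two joined aromatic rings through a common plane. Each pass brings the flanks face to face, and the pairing of those flanks is the first thing to read off. The energies and geometries were computed with OrbMol v2 (a neural network potential).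

Compound P first. Of the four atoms beside the axis of compound P, N1 is bare, N3 bears an aryl ring, C5 bears a hydrogen and C8 bears a chlorine. In the flat form of compound P N3 lines up with C5, and N1 with C8. The twist of one ring against the other of compound P reads 0° in the transition state, against about 65° in the form it leaves and about 65° in the form it reaches. Track the aryl ring on N3 and the chlorine on C8 through the pass. At the transition state, where N3 of compound P meets C5, C4···H5 is down to 2.23 Å, and at the saddle point, where N1 of compound P meets C8, N1···Cl9 is down to 2.87 Å. C7-C6 of compound P is 1.48 Å at all three points. C4-N3 of compound P turns as well on the way. Gas-phase electronic energy is meant, measured from the first minimum. The pass tops out at a saddle point 7.4 kcal/mol above the start for compound P. Each barrier comes from one starting conformer only. The end of compound P lies at 0.0 kcal/mol against the start, which counts as level. The potential imitates ωB97M-V/def2-TZVPD.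

Compound Q next. Of the four atoms beside the axis of compound Q, C18 bears a chlorine, C12 bears a hydrogen, C14 bears an aryl ring and N17 is bare. At the saddle point C14 of compound Q faces C12 and N17 faces C18. The angle between the two ring planes of compound Q is about 50° in the form it leaves, 9° in the transition structure and about 55° in the form it reaches. Here the aryl group on C14 is the tetrazole ring, attached through C16. At the saddle point, where C14 of compound Q meets C12, C16···H12 is down to 2.15 Å, and where N17 of compound Q passes C18, N17···Cl15 closes to 2.86 Å at the saddle point. The dihedral angle C14-C13-C11-C18 of compound Q measures 171° at the transition state. The second run gives a barrier of 14.4 kcal/mol for compound Q. End minus start of compound Q is 0.7 kcal/mol, too little to call one the lower. One way over the top was found per molecule, and others may exist.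

Now set the two side by side. From compound P to compound Q the barrier goes up by 7.0 kcal/mol. Ring, flank atom and aryl group all change from one drawing to the other, and the rest of each skeleton changes with them. These are different molecules, so a gap in barrier need not come from the axis alone.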